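What barrier does the step `O=S(=O)(c1ccccc1)[C:7]([CH:4]=[CH2:1])=[CH2:5].N#C[C:8]#[C:9]C#N>>N#C[C:8]1=[C:9](C#N)[CH2:5][C:7](S(=O)(=O)c2ccccc2)=[CH:4][CH2:1]1` have at each of several levels of theory, all applied to one set of structures?

Two new bonds have to form, C1-C8 and C5-C9, and no bond breaks. C1 and C5 are the two methylene ends of the diene, and C7 carries the phenylsulfonyl group. C8 and C9 are the alkyne carbons, each bearing a cyano group. C4-C7 rises to a double bond, while C1-C4 and C7-C5 each drop to a single bond. C8-C9, drawn triple on the left, is drawn double on the right. The new ring of the product holds six atoms: C1, C4, C7, C5, C9 and C8. The step drawn here, read from left to right, is a Diels-Alder reaction with an alkyne as the dienophile.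

The saddle point and the minima on both sides were optimised at B3LYP-D3(BJ)/def2-SVP, and every other level is a single point on those geometries. At the saddle point the reacting atoms form a ring of six atoms. How high is the barrier at each level? What reaction energy does each level assign to the step? And how far does each barrier lie from that of the geometry's own level?

For the energies, the level is B3LYP-D3(BJ)/def2-SVP in the gas phase, the energies are given in electronic energy and a barrier is counted from the separated molecules, unless something else is named. The starting value for the step is a 9.0 kcal/mol barrier above the separated molecules, in electronic energy at B3LYP-D3(BJ)/def2-SVP in the gas phase. A single point on the same structures gives a 19.3 kcal/mol barrier above the separated molecules, in electronic energy at B3LYP/6-31G(d)//B3LYP-D3(BJ)/def2-SVP in the gas phase. The next single point comes to a 7.0 kcal/mol barrier above the separated molecules, in electronic energy at B3LYP-D3(BJ)/6-31G(d)//B3LYP-D3(BJ)/def2-SVP in the gas phase. The last one stands at a 13.1 kcal/mol barrier above the separated molecules, in electronic energy at ωB97X-D/6-311+G(d,p)//B3LYP-D3(BJ)/def2-SVP in the gas phase.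

Now the reaction energies. The geometry's own level assigns the step a reaction energy of -70.0 kcal/mol between the separate, relaxed molecules of the two sides, in electronic energy at B3LYP-D3(BJ)/def2-SVP in the gas phase. The first single point yields a reaction energy of -63.5 kcal/mol between the separate, relaxed molecules of the two sides, in electronic energy at B3LYP/6-31G(d)//B3LYP-D3(BJ)/def2-SVP in the gas phase. The second brings a reaction energy of -70.7 kcal/mol between the separate, relaxed molecules of the two sides, in electronic energy at B3LYP-D3(BJ)/6-31G(d)//B3LYP-D3(BJ)/def2-SVP in the gas phase. The third arrives at a reaction energy of -74.1 kcal/mol between the separate, relaxed molecules of the two sides, in electronic energy at ωB97X-D/6-311+G(d,p)//B3LYP-D3(BJ)/def2-SVP in the gas phase.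

The shifts in the barrier against the geometry's own level come in the same order of levels. To start, in electronic energy in the gas phase, the change from B3LYP-D3(BJ)/def2-SVP to B3LYP/6-31G(d)//B3LYP-D3(BJ)/def2-SVP raises the barrier, counted from the separated molecules, by 10.3 kcal/mol. Next, in electronic energy in the gas phase, the change from B3LYP-D3(BJ)/def2-SVP to B3LYP-D3(BJ)/6-31G(d)//B3LYP-D3(BJ)/def2-SVP lowers the barrier, counted from the separated molecules, by 2.0 kcal/mol. Finally, in electronic energy in the gas phase, the change from B3LYP-D3(BJ)/def2-SVP to ωB97X-D/6-311+G(d,p)//B3LYP-D3(BJ)/def2-SVP raises the barrier, counted from the separated molecules, by 4.1 kcal/mol.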